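When `C[S:3][OH:4]` meets `N#Cc1cccc([C:6]#[CH:1])c1`, which carbon of the triple bond ends up holding the sulfur?

Let us draw it out slowly. The alkyne has two carbons to offer: C1 at the terminus, carrying its own hydrogen, and C6, which carries the benzene ring with the cyano group in the meta position. The partner is small: a methyl group on S3, then O4, then H4 on the oxygen. S3 has to reach one alkyne carbon, and H4 has to leave O4 for the other one. That gives us a fork with two branches.

On one branch, C6-S3 forms, C1-H4 forms and O4-H4 breaks. We can write it out as `N#Cc1cccc([C:6]#[CH:1])c1.C[S:3][OH:4]>>C[S@:3]([C:6](c1cccc(C#N)c1)=[CH2:1])=[O:4]`. C1 finishes as a terminal methylene, and C6 holds both the ring and the sulfur, in `[CH2:1]=[C:6](c1cccc(C#N)c1)[S@@:3](C)=[O:4]`. On the other branch, C1-S3 forms, C6-H4 forms and O4-H4 breaks, as in `N#Cc1cccc([C:6]#[CH:1])c1.C[S:3][OH:4]>>C[S@:3](/[CH:1]=[CH:6]/c1cccc(C#N)c1)=[O:4]`. Here C1 holds the sulfur and its own hydrogen, C6 holds the ring and the former H4, and the drawing `C[S@@:3](=[O:4])/[CH:1]=[CH:6]/c1cccc(C#N)c1` places sulfur and ring trans across the double bond. Both products draw C1-C6 as a double bond, and both draw S3 with a methyl group, an alkene carbon and a double bond to oxygen. The two branches make the same kinds of bond and swap the roles of the two alkyne carbons. On each branch, all three changes belong to the same step.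

So what do we want to know? How far has each new bond come at each transition state? How high is each barrier? Do the two products differ in energy? And what sets the two transition states apart?

We start with the branch that makes C6-S3. A word on our yardstick: the bond orders are of Wiberg's kind, in the IAO basis, at B3LYP-D3(BJ)/def2-SVP. At the saddle point of this branch, the two new bonds stand like this on our board: C6-S3 stands at 44% of its change in bond order at the transition state of the sulfur at more substituted carbon path, and C1-H4 stands at 37% of its change in bond order. What of the bond that H4 is leaving? At the transition state of the sulfur at more substituted carbon path, O4-H4 and C1-H4 are about equally far along.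

Now we take the same look at the branch that makes C1-S3. C1-S3 stands at 48% of its change in bond order at the transition state of the sulfur at less substituted carbon path, and C6-H4 stands at 33% of its change in bond order. And for the bond that H4 is leaving on this branch, O4-H4 and C6-H4 are about equally far along at the transition state of the sulfur at less substituted carbon path. Where along the way do these two saddle points stand? The transition state is early in both paths.

We have the bonds on the board, and the energy comes next. Unless something else is named, an energy here is an electronic energy at ωB97M-V/def2-TZVP on geometries from B3LYP-D3(BJ)/def2-SVP in the gas phase and a barrier is counted from the separated molecules. For our two saddle points, from the sulfur at less substituted carbon path to the sulfur at more substituted carbon path the barrier in electronic energy above the separated molecules at ωB97M-V/def2-TZVP//B3LYP-D3(BJ)/def2-SVP in the gas phase goes down by 1.8 kcal/mol, from 14.1 kcal/mol to 12.3 kcal/mol. With both barriers written up, we can place the verdict of the calculation: the sulfur at more substituted carbon path is favoured over the sulfur at less substituted carbon path, of the paths computed.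

Now to what sets the two transition states apart. How evenly do the bond changes run on each branch? The synchronicity at the transition state of the sulfur at less substituted carbon path, 0.87, is smaller than that at the transition state of the sulfur at more substituted carbon path, 0.95. And the overall progress of the bonds, with the share of O4-H4 beside it? The two paths are about the same in the mean share of their change in bond order that the three forming and breaking bonds have made and the share of its change in bond order that O4-H4 has made, all at the transition state.

We turn back to the two products we drew. How do their energies compare? The reaction energy in electronic energy between the separate, relaxed molecules of the two sides at ωB97M-V/def2-TZVP//B3LYP-D3(BJ)/def2-SVP in the gas phase on the sulfur at less substituted carbon path, -31.5 kcal/mol, and that on the sulfur at more substituted carbon path, -31.3 kcal/mol, are about the same.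

One further pair of barriers goes on the board. The barrier in electronic energy above the separated molecules at B3LYP-D3(BJ)/def2-SVP in the gas phase on the sulfur at more substituted carbon path, 6.2 kcal/mol, is lower than that on the sulfur at less substituted carbon path, 8.7 kcal/mol.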